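`CCC[C:5]1=[C:1](C#N)[C:3](=[O:7])[C:10](=[O:4])[O:2]1>>CCC[C:5]([C:1](C#N)=[C:3]=[O:7])=[O:2].[C-:10]#[O+:4]`

`N#Cc1cccc([C:5]2=[C:1](C#N)[C:3](=[O:7])[C:10](=[O:4])[O:2]2)c1>>N#Cc1cccc([C:5]([C:1](C#N)=[C:3]=[O:7])=[O:2])c1.[C-:10]#[O+:4]`

One class holds both reactions shown: taken from left to right as drawn, either one is a loss of carbon monoxide from a furan-2,3-dione to an alpha-oxoketene.

The propyl member and the 3-cyanophenyl member differ in one place: the group on C5 is a propyl chain in the one and a 3-cyanophenyl ring in the other. On the left-hand side of each reaction stands one molecule, a five-membered ring made of O2, C5, C1, C3 and C10. C5 and C1 are joined by a double bond, C1 carries a cyano group, and C3 and C10 are both carbonyl carbons, with O7 on C3 and O4 on C10. On the right-hand side stand two molecules: carbon monoxide, made of C10 and O4, and an open-chain alpha-oxoketene, in which C5 is a ketone carbon and C1 joins it to the ketene unit of C3 and O7. The change is the same in both members. Two bonds break, O2-C10 and C10-C3, and the ring is gone. No pair of atoms is newly joined. O2-C5 rises to a double bond. C3-C1 rises to a double bond. C1-C5 drops to a single bond. C10-O4, drawn double on the left, is drawn triple on the right. The changed group sits directly on C5 on both sides, on an atom whose bonds change: on the left as a substituent of the ring, on the right on the ketone carbon. The cyano group of the 3-cyanophenyl ring stands further off, on the phenyl ring.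

The four reaction energies are electronic energies, computed for the gas phase; two reaction energies within 1.0 kcal/mol of each other are too close to call; otherwise the more negative one is named as the lower; one definition serves both members: right-hand side less left-hand side, taken between the separate, relaxed molecules of the two sides; the four numbers rest on the structures optimised at B3LYP-D3(BJ)/def2-SVP.

At B3LYP-D3(BJ)/def2-SVP, 23.2 kcal/mol is computed as the reaction energy of the propyl member, 25.6 kcal/mol as that of the 3-cyanophenyl member: a difference of 2.4 kcal/mol, and the propyl member lies lower.

At ωB97M-V/def2-TZVP the reaction energy of the propyl member is 15.4 kcal/mol and that of the 3-cyanophenyl member 15.9 kcal/mol: a difference of 0.5 kcal/mol, too close to call.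

The difference, the 3-cyanophenyl member's reaction energy less the propyl member's, is itself a reaction energy: that of a formal exchange, the 3-cyanophenyl member's reaction run forwards and the propyl member's run backwards.

The propyl member's reaction energy shifts by -7.8 kcal/mol between B3LYP-D3(BJ)/def2-SVP and ωB97M-V/def2-TZVP; the 3-cyanophenyl member's shifts by -9.7 kcal/mol: the difference goes from +2.4 kcal/mol to +0.5 kcal/mol, a change of 1.9 kcal/mol.

From 284 reactions of this class 391 pairs were formed and counted: the median sizes are 8.0 kcal/mol for the shift of a reaction energy and 0.5 kcal/mol for the change of a difference; in eight pairs out of ten the change stays at 1.8 kcal/mol or less; a lower member is named at B3LYP-D3(BJ)/def2-SVP in 231 pairs; at ωB97M-V/def2-TZVP that member stays lower in 204, gives way in none, and the call is too close in 27; this pair is one of the pairs counted for the class.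

On a further pair from this class, the difference at B3LYP-D3(BJ)/def2-SVP is kept as the estimate at ωB97M-V/def2-TZVP, with 1.8 kcal/mol either way covering eight cases out of ten; the lower member stays the lower in 204 of 231 pairs that can be ranked; single reaction energies are shifted at least twice as much, 8.0 kcal/mol against 0.5 kcal/mol in the median; the counts compare one setting with the other and give no verdict on either level.

In this pair the difference changes by 1.9 kcal/mol, outside the rule's 1.8 kcal/mol; the propyl member lies lower at B3LYP-D3(BJ)/def2-SVP, while at ωB97M-V/def2-TZVP no lower member can be named.

How often such an estimate holds was counted on some computed cases of the class; for further cases it may hold less often.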